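`COC(=O)[C@@:6]12[CH:7]=[CH:11][C@@H:8]([C:3](=O)[O:10]1)[C:1](C(C)=O)=[CH:4]2`

Take the bicycle as drawn. The molecule holds a six-membered carbon ring spanned by a lactone bridge. C6 is a bridgehead carbon with no hydrogen on it: it carries the methyl ester group and is bonded to the lactone oxygen O10, to C7 and to C4. The other bridgehead, C8, has one hydrogen and is bonded to the lactone carbonyl carbon C3, to C11 and to C1. Right next to C8 sits C1, which carries the acetyl group. The ring alkenes lie between C7 and C11 and between C1 and C4.

The step as drawn is `COC(=O)[C@@:6]12[CH:7]=[CH:11][C@@H:8]([C:3](=O)[O:10]1)[C:1](C(C)=O)=[CH:4]2>>COC(=O)[c:6]1[cH:7][cH:11][cH:8][c:1](C(C)=O)[cH:4]1.O=[C:3]=[O:10]`.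

As drawn, from left to right, this step is a retro-Diels-Alder loss of carbon dioxide from the bicyclic adduct of a 2-pyrone and an alkyne.

Two bonds break, C8-C3 and C6-O10. The bridge leaves as carbon dioxide, and the six ring carbons end up as a benzene ring with the ester and the acetyl group on it.

The forecaster reasoned that the new benzene ring and the release of a very stable small molecule would make the step strongly exothermic. The transition state should then come early on the path. The forecaster judged C6-O10 to be the weaker bond at its quaternary bridgehead. It reasoned that C8-C3 would be stiffer and would gain less from partial heterolysis. It expected C6-O10 to lengthen first, and it expected C8-C3 to follow in the same event. The path should run in one stage through a single transition state, with no intermediate. The forecaster reasoned that a cycloreversion of this type should need moderate heating, and it thought the ester and acetyl groups would change that only slightly.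

Now to the calculation. Barriers are counted from the minimum at the reactant end of the path; unless something else is named they are given in electronic energy, in the gas phase, at B3LYP-D3(BJ)/def2-SVP. By bond order is meant the Wiberg bond order in the IAO basis.

Start with the two bridge bonds, C8-C3 and C6-O10: at 26% of the stretch of the path in which the bonds change the electronic energy at B3LYP-D3(BJ)/def2-SVP in the gas phase is 12.3 kcal/mol above the minimum at the reactant end of the path, with C8-C3 at 1.66 Å (bond order 0.76), C6-O10 at 1.84 Å (0.57).

Where does the transition state lie? The transition state comes at 34% of the stretch of the path in which the bonds change. The blind forecast that the transition state would be early holds: the two breaking bonds have made 37% of their change in bond order at the transition state, on average: by that measure (under 40% early, over 60% late) it is early; where it lies on the way, in per cent of the stretch, is another measure.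

How high is the barrier? The calculation offers a barrier of 19.1 kcal/mol in electronic energy above the minimum at the reactant end of the path at ωB97M-V/def2-TZVP//B3LYP-D3(BJ)/def2-SVP in the gas phase, and beside it a barrier of 13.3 kcal/mol in electronic energy above the minimum at the reactant end of the path at B3LYP-D3(BJ)/def2-SVP in the gas phase. The blind forecast of 27.0 kcal/mol for the barrier in electronic energy above the minimum at the reactant end of the path at B3LYP-D3(BJ)/def2-SVP in the gas phase was 13.7 kcal/mol too high.

Do the two bridge bonds change together or one after the other? The blind forecast that C6-O10 would change before C8-C3 along the path holds: along the path C8-C3 lags behind C6-O10. C6-O10 is half changed at 35% of the stretch of the path in which the bonds change, and C8-C3 is half changed at 51% of that stretch. The blind forecast that the path would run in one stage holds: along the path the bonds change in one stage.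

Back to C8-C3 and C6-O10: at 97% of the stretch of the path in which the bonds change the electronic energy at B3LYP-D3(BJ)/def2-SVP in the gas phase is 26.1 kcal/mol below the minimum at the reactant end of the path, with C8-C3 at 2.35 Å (bond order 0.08), C6-O10 at 2.33 Å (0.02).

The point at 97% of that stretch is not the path's end: its energy stands 34.3 kcal/mol above the minimum at the product end of the path. The whole step comes to a reaction energy of -60.4 kcal/mol in electronic energy between the minima at the two ends of the path at B3LYP-D3(BJ)/def2-SVP in the gas phase. This step's reaction energy is better taken from ωB97M-V/def2-TZVP, which on the same geometries gives -53.2 kcal/mol.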